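`O=[c:2]1[o:4][n:6][c:9](-[c:7]2ccc(-c3ccccc3)nc2)[o:3]1>>O=[C:2]=[O:4].c1ccc(-c2cc[c:7]([N:6]=[C:9]=[O:3])cn2)cc1`

`CC(C)Oc1cc[c:7](-[c:9]2[n:6][o:4][c:2](=O)[o:3]2)cn1>>CC(C)Oc1cc[c:7]([N:6]=[C:9]=[O:3])cn1.O=[C:2]=[O:4]`

Read from left to right, both reactions drawn here are of one class: each is a loss of carbon dioxide from a dioxazolone to an isocyanate (the Lossen type).

One thing differs between the two drawings: the phenyl member carries a phenyl group on its pyridine ring, and at the same ring position the isopropoxy member carries an isopropoxy group, joined through its oxygen. The rest of the two reactants is the same, labels included.

Each reactant is a dioxazolone bearing a pyridine ring. The dioxazolone is a five-membered ring. Going round it: C2, which also bears a carbonyl oxygen outside the ring, then O4, N6, C9 and O3, with O3 closing back onto C2. C9 holds the pyridine ring through C7.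

In both members, one bond forms and three break. C7-C9 breaks and C7-N6 forms, which moves the pyridine ring from carbon to nitrogen. N6-O4 breaks, and C2-O3 breaks. C9-O3 rises to a double bond, and O4-C2 rises to a double bond.

The products are the same kind in both members. C2 leaves with O4 and its carbonyl oxygen as carbon dioxide. The other product is the pyridine ring with an isocyanate group on C7, a chain running through N6 and C9 to O3.

The changed group stands on the ring carbon opposite C7, next to the pyridine nitrogen. That carbon lies three bonds from C7, so the group sits further off: neither on a reacting atom nor next to one.

All barriers here are electronic energies from one level, B3LYP-D3(BJ)/def2-SVP; a gap is called only where it is larger than 1.0 kcal/mol; the energies in both media rest on the geometries optimised in the gas phase; for either member a barrier is the height above the reactant at its lowest located minimum.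

In the gas phase the calculation gives 42.1 kcal/mol for the phenyl member and 41.2 kcal/mol for the isopropoxy member; at 0.9 kcal/mol apart the two are too close to call.

The barriers in a conductor-like polarizable continuum model of toluene are 41.9 kcal/mol for the phenyl member and 40.8 kcal/mol for the isopropoxy member, a gap of 1.1 kcal/mol with the isopropoxy member as the lower.

The barriers move by -0.2 kcal/mol for the phenyl member and by -0.4 kcal/mol for the isopropoxy member between the gas phase and the conductor-like model of toluene; taken as the isopropoxy member's barrier less the phenyl member's, the gap is -0.9 kcal/mol in the gas phase and -1.1 kcal/mol in the conductor-like model of toluene, a move of 0.2 kcal/mol.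

Over 269 counted pairs, made of 190 reactions of this class, a single barrier moves by a median of 0.4 kcal/mol, the gap of a pair by a median of 0.2 kcal/mol, signs left aside; eight of ten gaps stay within 0.5 kcal/mol; the order that is called in the gas phase, in 63 pairs, stands in the conductor-like model of toluene in 54, is turned round in none and is too close to call in 9; the count takes in this pair too.

With a further pair of the class in view, the gap in the conductor-like model of toluene is usually found within 0.5 kcal/mol of the gap in the gas phase; a barrier by itself moves by 0.4 kcal/mol in the median, at least twice as far as a gap (0.2 kcal/mol); the 0.5 kcal/mol comes from the spread of the gaps' moves and says nothing of the error of the continuum model.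

With 0.2 kcal/mol, the move of this pair's gap lies within the allowance of 0.5 kcal/mol; too close to call in the gas phase, the pair's order is called in the conductor-like model of toluene: the isopropoxy member has the lower barrier.

How often such an estimate holds was counted on some computed cases of the class; for further cases it may hold less often.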